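Notes on this one, for later use. Start at the reactant end of the path, before any bond has started to change. The whole step as drawn: `O=[C:2]([CH:4]=[N+:6]=[N-:8])[CH2:9]Cc1ccc(F)cc1>>[N:8]#[N:6].O=[C:2]=[CH:4][CH2:9]Cc1ccc(F)cc1`. As drawn, from left to right, this step is a Wolff rearrangement.

Reactant side, one molecule: `[N-:8]=[N+:6]=[CH:4][C:2](=O)[CH2:9]Cc1ccc(F)cc1` is an alpha-diazo ketone. Going along the labels, C2 is the carbonyl carbon, double-bonded to its oxygen, and its two carbon neighbours are C4 and C9. C4 is the diazo carbon: it bears one hydrogen and is double-bonded to N6, and N6 is double-bonded to N8. Formal charges as drawn: plus on N6, minus on N8. C9 is a methylene with two hydrogens. Its other carbon neighbour is a second methylene, unlabelled, and that one carries a benzene ring with a fluorine para to the chain.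

Product side, two molecules: `[N:8]#[N:6]` is dinitrogen, made of N6 and N8, and `O=[C:2]=[CH:4][CH2:9]Cc1ccc(F)cc1` is a ketene, with oxygen, C2 and C4 joined by two double bonds in a row.

Now the atoms one at a time. C2 starts with three neighbours and ends with two, its oxygen and C4. C4 starts with C2, hydrogen and N6, and ends with C2, hydrogen and C9. So C9 moves from C2 to C4, and the nitrogen pair leaves C4. In bonds: C9-C4 forms, C9-C2 breaks, C4-N6 breaks. That is one new bond and two broken ones. C2-C4 rises to a double bond and N6-N8 rises to a triple bond; these two are changes of order only. The formal charges on N6 and N8 are gone in the products as drawn. The oxygen on C2, the hydrogen on C4, the two hydrogens on C9, the second methylene, the ring and its fluorine all keep their bonds as drawn from one end of the step to the other.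

How far a bond has come means the share that it has made of its change in Wiberg bond order between the path's two ends; energies are electronic, at B3LYP-D3(BJ)/def2-SVP, in the gas phase, counted from the minimum at the reactant end of the path. 43.3 kcal/mol up to the saddle point, -21.6 kcal/mol from end to end of the path. At the saddle point C9-C4 measures 2.22 Å (bond order 0.17), C9-C2 measures 1.59 Å (bond order 0.81) and C4-N6 measures 2.20 Å (bond order 0.21). On the mean the three forming and breaking bonds have come 39% of their way at the saddle point; the 90 steps of its class computed alike show a median of 40%, eight of ten between 39% and 41%: this step lies at the lower edge of that span, within a point of its end. Of these steps the half with a reaction energy of -23.2 kcal/mol or under has its saddle points at a median of 40%, the other half at 40%: within a point of each other: in this class the two halves do not part; this step is of the less downhill half. Its class beside two others computed alike, in the order of their median reaction energies; each gives that median and the median of how far the bonds have come at the saddle points: a 1,3-dipolar cycloaddition of a nitrile ylide to an alkene, 166 steps: -61.9 kcal/mol, 23%; this step's class, 90 steps: -23.2 kcal/mol, 40%; a [1,5]-sigmatropic shift of a silyl group around a cyclopentadiene ring, 152 steps: +1.4 kcal/mol, 51%. On a next step of this step's class allow for one point to either side of the class's median: eight of ten or more of its steps lie within that. With the geometries unchanged, a better level, ωB97M-V/def2-TZVP, gives this step a barrier of 32.9 kcal/mol and a reaction energy of -32.1 kcal/mol. At ωB97M-V/def2-TZVP the median reaction energy for this step's class would be about -33 kcal/mol in place of -23.2 kcal/mol. At ωB97M-V/def2-TZVP the median reaction energy for the 1,3-dipolar cycloaddition of a nitrile ylide to an alkene would be about -70 kcal/mol in place of -61.9 kcal/mol.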